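Which groups sit at the reacting atoms of `[CH:7]#[N+:4][NH-:1].CC(C)C[CH:9]=[CH2:6]>>CC(C)C[C@H:9]1[NH:1][N:4]=[CH:7][CH2:6]1`?

As drawn, from left to right, this step is a 1,3-dipolar cycloaddition of a nitrile imine to an alkene.

In the nitrile imine, C7 bears one hydrogen and a triple bond to N4; N4 carries a formal positive charge and a single bond to N1; N1 bears one hydrogen and a formal negative charge. In the alkene, C6 is the methylene end of the double bond C6-C9, and C9 bears one hydrogen and an isobutyl group.

Which bonds change between these atoms? Two bonds form, C7-C6 and N1-C9. C6-C9 drops to a single bond, and C7-N4 is a double bond in the product.

What does the product look like? Its five-membered ring runs C9, N1, N4, C7, C6, neither nitrogen has a formal charge, and C9 is a stereocentre with one configuration drawn.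

Each barrier stands above the separated molecules; the structures are the gas-phase ones throughout, and a solvent model is laid on them in single-point calculations; one level serves throughout, B3LYP-D3(BJ)/def2-SVP, and the energies are electronic. In the gas phase this step's barrier is 4.8 kcal/mol; in a conductor-like polarizable continuum model of toluene it is 6.1 kcal/mol, and the shift is +1.3 kcal/mol. In the class as counted, 217 steps, the barrier shifts by a median of +1.2 kcal/mol, in eight of ten steps by +0.8 kcal/mol to +1.7 kcal/mol; this step is one of the counted; it lies within that span. Should a further step of the class come up, the estimate of the barrier in the conductor-like model of toluene is the value in the gas phase plus 1.2 kcal/mol; the margin that goes with the estimate is 0.5 kcal/mol (so far does the span reach from its median); the margin takes up the spread of the shift: how near a continuum model comes to a real solvent is another matter. Carried out on this step, the rule gives 4.8 kcal/mol plus 1.2 kcal/mol, that is 6.0 kcal/mol; computed in the conductor-like model of toluene, the barrier is 6.1 kcal/mol; the gap, 0.1 kcal/mol, lies inside the margin; had nothing been added, 1.3 kcal/mol would lie between the two.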